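`COC(OC)[CH2:2]/[CH:5]=[CH:10]\[CH:1]=[CH:11]/[CH:4]=[CH2:3]>>COC(OC)/[CH:2]=[CH:5]/[CH:10]=[CH:1]\[CH:11]=[CH:4]/[CH3:3]`

`NC(=O)[CH2:2]/[CH:5]=[CH:10]\[CH:1]=[CH:11]/[CH:4]=[CH2:3]>>NC(=O)/[CH:2]=[CH:5]/[CH:10]=[CH:1]\[CH:11]=[CH:4]/[CH3:3]`

The two reactions drawn here belong to one class: read from left to right, each is a [1,7]-sigmatropic hydrogen shift.

Both reactions run along the same open chain of seven carbon atoms, and the reacting atoms carry the same labels in each. In the reactant of the dimethoxymethyl member and in that of the carbamoyl member, one end of the chain is C2, a saturated carbon that holds H2, and the other end is the methylene carbon C3. Three double bonds lie along the chain: C5-C10, C1-C11 and C4-C3. Hydrogen H2 passes from one end of the chain to the other: the H2-C2 bond breaks and the H2-C3 bond forms. In the same step, C2-C5, C10-C1 and C11-C4 each rise to a double bond, while C5-C10, C1-C11 and C4-C3 each drop to a single bond. The one group that differs stands directly on C2, a reacting atom. In the dimethoxymethyl member it is a carbon bearing two methoxy groups, and in the carbamoyl member a carbonyl carbon bearing an amino group. Each product is again a triene, now with C3 as a methyl end and the group on the doubly bonded carbon C2.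

Both members' barriers are counted from the reactant at its lowest located minimum; the geometries come from B3LYP-D3(BJ)/def2-SVP for both kinds of energy, the harmonic frequencies from the same level; two barriers that lie 1.0 kcal/mol or less apart count as too close to call; the level and the medium stay the same throughout: B3LYP-D3(BJ)/def2-SVP, in the gas phase; to get the zero-point-corrected energy, the harmonic vibrations' zero-point energy is added to the electronic energy.

In electronic energy the calculation gives 20.3 kcal/mol for the dimethoxymethyl member and 18.9 kcal/mol for the carbamoyl member, a gap of 1.4 kcal/mol with the carbamoyl member as the lower.

The dimethoxymethyl member comes to a barrier of 17.7 kcal/mol in the zero-point-corrected energy, the carbamoyl member to one of 16.1 kcal/mol; between the two lies a gap of 1.6 kcal/mol, the carbamoyl member being the lower.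

The dimethoxymethyl member's barrier moves by -2.6 kcal/mol from electronic energy to the zero-point-corrected energy, the carbamoyl member's by -2.8 kcal/mol; the carbamoyl member's barrier less the dimethoxymethyl member's makes a gap of -1.4 kcal/mol before the change and of -1.6 kcal/mol after, a move of 0.2 kcal/mol.

With 164 pairs of 66 reactions of this class counted, the median size of a barrier's move is 2.6 kcal/mol, that of a gap's move 0.1 kcal/mol; 0.2 kcal/mol or less is the move of eight gaps in ten; counted over the 102 pairs whose gap is called in electronic energy: the same order in the zero-point-corrected energy in 97, the other order in none, too close to call in 5; the count takes in this pair too.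

As for a further pair of this class, the gap in the zero-point-corrected energy is estimated as the gap in electronic energy, plus or minus 0.2 kcal/mol in eight cases of ten; against a gap's 0.1 kcal/mol, a barrier's own median move is 2.6 kcal/mol: twice as much or more; how true the harmonic treatment is lies outside these numbers.

For this pair the gap's move is 0.2 kcal/mol: within the 0.2 kcal/mol that covers eight cases of ten; the pair's order holds: the carbamoyl member has the lower barrier in electronic energy and in the zero-point-corrected energy.

How often such an estimate holds was counted on some computed cases of the class; for further cases it may hold less often.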